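Which groups sit at the reacting atoms of `C1COC([CH2:1][OH:7])O1.COC[N:2]=[CH2:6]>>C1COC([CH:1]=[O:7])O1.COC[NH:2][CH3:6]`? C1 carries the hydroxyl group with O7 and H7, as well as the hydrogen H1, and its neighbour is the ring carbon bound to both oxygens of a dioxolane ring. On the other partner, C6 is a methylene end and N2 carries the methoxymethyl group.

What changes between the two sides? The bonds H1-C1 and O7-H7 break, while H1-C6 and H7-N2 form. C1-O7 rises to a double bond and C6-N2 drops to a single bond.

The step drawn here, read from left to right, is an uncatalysed transfer of two hydrogens from an alcohol to an imine.

What should such a step cost? The forecaster reasoned that moving a hydride between two carbons would be intrinsically hard. It pictured both hydrogens forced into elongated bonds at once in a cyclic arrangement. The forecaster expected the methylene end to be electrophilic and the nitrogen to be reasonably basic, with both helping somewhat. The ring oxygens should make H1 a little less willing to leave.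

And what should the balance be? Turning the alcohol into an aldehyde should cost energy. The forecaster reasoned that saturating the terminal imine would release more, since imine double bonds should be weaker than carbonyl double bonds. The balance should run downhill.

How high is the saddle point? The level is ωB97M-V/def2-TZVP//B3LYP-D3(BJ)/def2-SVP in the gas phase, the energies are given in electronic energy and a barrier is counted from the separated molecules, unless something else is named. The calculation arrives at a barrier that comes to 27.9 kcal/mol above the separated molecules, in electronic energy at ωB97M-V/def2-TZVP//B3LYP-D3(BJ)/def2-SVP in the gas phase. The blind forecast of 36.0 kcal/mol for the barrier in electronic energy above the separated molecules at ωB97M-V/def2-TZVP//B3LYP-D3(BJ)/def2-SVP in the gas phase lies 8.1 kcal/mol over the calculated value.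

What do other levels make of the same saddle point? One set of structures, the saddle point and the minima on both sides as optimised at B3LYP-D3(BJ)/def2-SVP, gives a barrier in electronic energy above the separated molecules in the gas phase of 17.0 kcal/mol at B3LYP-D3(BJ)/def2-SVP, 21.0 kcal/mol at PBE0-D3(BJ)/def2-TZVP, 25.5 kcal/mol at ωB97X-D/6-311+G(d,p), 26.3 kcal/mol at ωB97X-D/def2-TZVP and 27.9 kcal/mol at ωB97M-V/def2-TZVP.

Each of these can also be read against the level of the geometry. Set against B3LYP-D3(BJ)/def2-SVP, PBE0-D3(BJ)/def2-TZVP//B3LYP-D3(BJ)/def2-SVP raises the barrier, counted from the separated molecules, by 4.0 kcal/mol; both barriers are in electronic energy in the gas phase. Likewise, set against B3LYP-D3(BJ)/def2-SVP, ωB97X-D/6-311+G(d,p)//B3LYP-D3(BJ)/def2-SVP raises the barrier, counted from the separated molecules, by 8.5 kcal/mol; both barriers are in electronic energy in the gas phase. In the same manner, set against B3LYP-D3(BJ)/def2-SVP, ωB97X-D/def2-TZVP//B3LYP-D3(BJ)/def2-SVP raises the barrier, counted from the separated molecules, by 9.3 kcal/mol; both barriers are in electronic energy in the gas phase.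

What remains is the medium around the molecules. At B3LYP-D3(BJ)/def2-SVP, in electronic energy, a conductor-like polarizable continuum model of acetonitrile in place of the gas phase raises the barrier, counted from the separated molecules, by 2.0 kcal/mol. In the same setting, at B3LYP-D3(BJ)/def2-SVP, in electronic energy, the SMD (solvation model based on density) continuum model of acetonitrile in place of the gas phase raises the barrier, counted from the separated molecules, by 1.4 kcal/mol. Turning to the other solvent, at B3LYP-D3(BJ)/def2-SVP, in electronic energy, a conductor-like polarizable continuum model of toluene in place of the gas phase raises the barrier, counted from the separated molecules, by 1.2 kcal/mol. And at B3LYP-D3(BJ)/def2-SVP, in electronic energy, the SMD (solvation model based on density) continuum model of toluene in place of the gas phase moves the barrier, counted from the separated molecules, by 0.5 kcal/mol: the two values count as about the same.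

Where does the step lead? The step shows a reaction energy that comes to 1.0 kcal/mol between the minima at the two ends of the path, in electronic energy at ωB97M-V/def2-TZVP//B3LYP-D3(BJ)/def2-SVP in the gas phase. The same path shows a reaction energy that comes to 1.7 kcal/mol between the minima at the two ends of the path, in electronic energy at B3LYP-D3(BJ)/def2-SVP in the gas phase. The step also has a reaction energy that comes to -2.3 kcal/mol between the separate, relaxed molecules of the two sides, in electronic energy at ωB97M-V/def2-TZVP//B3LYP-D3(BJ)/def2-SVP in the gas phase. The blind forecast of -5.0 kcal/mol for the reaction energy in electronic energy between the separate, relaxed molecules of the two sides at ωB97M-V/def2-TZVP//B3LYP-D3(BJ)/def2-SVP in the gas phase lies 2.7 kcal/mol under the calculated value.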